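Which bonds have to be made and broken in `C1COC([C:3]2=[CH:9][CH:5]=[CH:7][CH2:6][S:4]2)O1>>C1COC([C:3](=[S:4])/[CH:9]=[CH:5]\[CH:7]=[CH2:6])O1`? Reading the two sides label by label, S4-C6 breaks, and that is the one bond lost outright. Other bonds have to be redrawn around the ring. S4-C3 rises to a double bond, C6-C7 rises to a double bond and C5-C9 rises to a double bond. C7-C5 drops to a single bond, and C9-C3 drops to a single bond. The step drawn here, read from left to right, is a six-electron ring opening of a 2H-thiopyran, in which the bond from sulfur to the saturated ring carbon breaks, to an open-chain thiocarbonyl compound with a cis middle double bond.

What has to be known before any number for this step is trusted? To begin with, where the structures come from. The saddle point and the minima on both sides were optimised at B3LYP-D3(BJ)/def2-SVP, and every other level here is a single point on those structures. How high is the barrier, how large is the reaction energy, and how far do the two numbers differ from level to level?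

What follows is electronic energy at B3LYP-D3(BJ)/def2-SVP in the gas phase, with each barrier counted from the reactant at its lowest located minimum, wherever nothing else is named. The calculation puts the step at a 26.8 kcal/mol barrier in electronic energy above the reactant at its lowest located minimum at B3LYP-D3(BJ)/def2-SVP in the gas phase. Beside it stands a 16.2 kcal/mol reaction energy in electronic energy between the reactant and the product, each at its lowest located minimum at B3LYP-D3(BJ)/def2-SVP in the gas phase.

What part does the dispersion term play in that barrier? At B3LYP-D3(BJ)/def2-SVP, in electronic energy, the D3(BJ) dispersion term moves the barrier, counted from the reactant at its lowest located minimum, by 0.0 kcal/mol: the two values count as about the same. And what remains once that term is taken out of the energy? The step then has a 26.8 kcal/mol barrier in electronic energy above the reactant at its lowest located minimum at B3LYP/def2-SVP//B3LYP-D3(BJ)/def2-SVP in the gas phase. Its companion is a 13.6 kcal/mol reaction energy in electronic energy between the reactant and the product, each at its lowest located minimum at B3LYP/def2-SVP//B3LYP-D3(BJ)/def2-SVP in the gas phase.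

Now the levels with other names, one at a time, each asked for its barrier, its reaction energy and its distance from the starting value.

What does M06-2X/6-311+G(d,p) say of the saddle point? It gives a 32.4 kcal/mol barrier in electronic energy above the reactant at its lowest located minimum at M06-2X/6-311+G(d,p)//B3LYP-D3(BJ)/def2-SVP in the gas phase. For the two ends of the step there is a 20.5 kcal/mol reaction energy in electronic energy between the reactant and the product, each at its lowest located minimum at M06-2X/6-311+G(d,p)//B3LYP-D3(BJ)/def2-SVP in the gas phase. And the distance? From B3LYP-D3(BJ)/def2-SVP to M06-2X/6-311+G(d,p)//B3LYP-D3(BJ)/def2-SVP the barrier, counted from the reactant at its lowest located minimum, rises by 5.6 kcal/mol; both barriers are in electronic energy in the gas phase.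

The next name is PBE0-D3(BJ)/def2-TZVP. Its single points yield a 32.4 kcal/mol barrier in electronic energy above the reactant at its lowest located minimum at PBE0-D3(BJ)/def2-TZVP//B3LYP-D3(BJ)/def2-SVP in the gas phase. The ends of the step come to a 22.3 kcal/mol reaction energy in electronic energy between the reactant and the product, each at its lowest located minimum at PBE0-D3(BJ)/def2-TZVP//B3LYP-D3(BJ)/def2-SVP in the gas phase. How far is that barrier from the starting value? From B3LYP-D3(BJ)/def2-SVP to PBE0-D3(BJ)/def2-TZVP//B3LYP-D3(BJ)/def2-SVP the barrier, counted from the reactant at its lowest located minimum, rises by 5.6 kcal/mol; both barriers are in electronic energy in the gas phase.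

That leaves ωB97M-V/def2-TZVP. The calculation arrives at a 34.6 kcal/mol barrier in electronic energy above the reactant at its lowest located minimum at ωB97M-V/def2-TZVP//B3LYP-D3(BJ)/def2-SVP in the gas phase. With it comes a 22.0 kcal/mol reaction energy in electronic energy between the reactant and the product, each at its lowest located minimum at ωB97M-V/def2-TZVP//B3LYP-D3(BJ)/def2-SVP in the gas phase. What distance remains to be stated? From B3LYP-D3(BJ)/def2-SVP to ωB97M-V/def2-TZVP//B3LYP-D3(BJ)/def2-SVP the barrier, counted from the reactant at its lowest located minimum, rises by 7.8 kcal/mol; both barriers are in electronic energy in the gas phase.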